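Here is the step as drawn: `CC(C)(C)O[C@@:8](Oc1ccccc1)([N@H+:7](C[C@H](O)COc1ncns1)C(C)(C)C)[O-:4].[c:6]1(=[O:2])cccc[nH:5]1>>n1cnsc1OC[C@@H](O)C[N:7](C(C)(C)C)[C@@:8](Oc1ccccc1)([OH:4])OC(C)(C)C.c1cc[c:6]([n:5]c1)[OH:2]`. I read it off directly: N7-H7 and N5-H5 have to break, and O4-H5 and H7-O2 have to form. That makes two bonds made and two broken, all four to hydrogen. In kind, the step is a proton relay through 2-pyridone which converts a zwitterionic tetrahedral adduct into the neutral one.

Now the neighbours. In the substrate, O4 carries the negative charge and N7 the positive one. Both sit on C8, which also bears a tert-butoxy oxygen and a phenoxy oxygen. N7 bears H7, a tert-butyl group and a chain with a hydroxyl group and a five-membered ring. In the pyridone, H5 sits on N5, and O2 is the carbonyl oxygen on C6, the ring atom next to N5. So the substrate hands H7 to O2, and the pyridone hands H5 to O4.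

I take the reactant side: the optimised structure shows N7-H7 at 1.04 Å at the reactant end of the path and N5-H5 at 1.03 Å at the reactant end. Now the saddle point, one picture that holds all four bonds. Which hydrogen sits nearer its new partner? On the forming side, H7-O2 in the transition structure, 1.08 Å, is shorter than O4-H5, 1.27 Å. And the two bonds that break? N5-H5 at the saddle, 1.22 Å, is shorter than N7-H7, 1.50 Å.

Lengths alone leave me short of a measure for each bond, so I turn to bond orders: the Wiberg bond orders were computed with GFN2-xTB. Around H7, the saddle point shows an H7-O2 bond order of 0.63 in the transition structure and an N7-H7 bond order of 0.22. Around H5, I find an O4-H5 bond order of 0.38 and an N5-H5 bond order of 0.49. What of the heavy-atom bonds beside these hydrogens? They show a C8-O4 bond order of 1.12 and an O2-C6 bond order of 1.25.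

Now I can ask about energy. For the energies, the zero is the minimum at the start of the path, with gas-phase free energy (Grimme's treatment of low modes, 298 K, 1 atm), unless noted; at the start of the path the molecules form a single complex. Behind the energies and geometries stands OrbMol v2 (a neural network potential). How high is the step? The calculation shows an 8.5 kcal/mol barrier. And where does the step stop? I come to a reaction energy that comes to 7.0 kcal/mol between the path's two minima, with the products still together as one complex. One initial conformer lies behind the barrier. The potential was built to copy ωB97M-V in def2-TZVPD. To match DFT on similar steps, the energy of the saddle point was lowered by three tenths of a kcal/mol.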